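Reading the left side: in `C=CC[N+:4](=[CH2:2])[O-:6]` the nitrogen N4 carries an allyl group and the positive formal charge, C2 is a plain methylene end double-bonded to N4, and O6 holds the negative charge. The partner `COC[C:7](C)=[CH2:9]` has a methyl group and a methoxymethyl group on C7, with no hydrogen there, and C9 is a terminal methylene. The drawn product is `C=CC[N:4]1[CH2:2][C@:7](C)(COC)[CH2:9][O:6]1`.

As drawn, from left to right, this step is a 1,3-dipolar cycloaddition of a nitrone to an alkene.

Tracing the labels: C2-C7 forms and O6-C9 forms, so C2 ends up on the substituted alkene carbon and O6 on the methylene end. C2-N4 drops to a single bond, and C7-C9 drops to a single bond. The product ring as drawn has five members, N4, C2, C7, C9 and O6, and C7 is now a ring carbon bearing the methyl and the methoxymethyl. The double bond of the allyl group stands untouched on both sides of the arrow.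

The saddle point and the minima on both sides were optimised at B3LYP-D3(BJ)/def2-SVP, and the other three levels are single points on those geometries. The transition state is endo, with methyl as the reference group, and its reacting atoms form a ring of five atoms. Open points for these notes: how high is this barrier, how far does the number differ from level to level, and in which direction? What does the reaction energy come to at each level?

What follows is electronic energy at B3LYP-D3(BJ)/def2-SVP in the gas phase, with each barrier counted from the separated molecules, wherever nothing else is named.

Going through the single points one at a time, from B3LYP-D3(BJ)/def2-SVP to PBE0-D3(BJ)/def2-TZVP//B3LYP-D3(BJ)/def2-SVP the barrier, counted from the separated molecules, rises by 3.5 kcal/mol; both barriers are in electronic energy in the gas phase. For the second one, from B3LYP-D3(BJ)/def2-SVP to ωB97M-V/def2-TZVP//B3LYP-D3(BJ)/def2-SVP the barrier, counted from the separated molecules, rises by 5.5 kcal/mol; both barriers are in electronic energy in the gas phase. For the third, from B3LYP-D3(BJ)/def2-SVP to ωB97X-D/def2-TZVP//B3LYP-D3(BJ)/def2-SVP the barrier, counted from the separated molecules, rises by 7.2 kcal/mol; both barriers are in electronic energy in the gas phase.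

As plain heights for this saddle point, the barrier in electronic energy above the separated molecules in the gas phase, always with the saddle point and the minima on both sides as optimised at B3LYP-D3(BJ)/def2-SVP, comes to 8.1 kcal/mol at B3LYP-D3(BJ)/def2-SVP, 11.6 kcal/mol at PBE0-D3(BJ)/def2-TZVP, 13.6 kcal/mol at ωB97M-V/def2-TZVP and 15.3 kcal/mol at ωB97X-D/def2-TZVP.

Now the two ends of the path. For the step as a whole, the calculation arrives at a reaction energy that comes to -31.3 kcal/mol between the separate, relaxed molecules of the two sides, in electronic energy at B3LYP-D3(BJ)/def2-SVP in the gas phase. The first single point brings a reaction energy that comes to -32.2 kcal/mol between the separate, relaxed molecules of the two sides, in electronic energy at PBE0-D3(BJ)/def2-TZVP//B3LYP-D3(BJ)/def2-SVP in the gas phase. The second brings a reaction energy that comes to -34.3 kcal/mol between the separate, relaxed molecules of the two sides, in electronic energy at ωB97M-V/def2-TZVP//B3LYP-D3(BJ)/def2-SVP in the gas phase. The third brings a reaction energy that comes to -31.0 kcal/mol between the separate, relaxed molecules of the two sides, in electronic energy at ωB97X-D/def2-TZVP//B3LYP-D3(BJ)/def2-SVP in the gas phase.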